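The bonds to be made in `CC(C)(C)[CH:3]=[C:1]=O.CC(C)=[C:4]=[O:9]>>CC(C)=[C:4]1[C@@H:3](C(C)(C)C)[C:1](=O)[O:9]1` are C3-C4 and C1-O9; no bond breaks outright, and C3-C1 and C4-O9 each drop to a single bond. The step drawn here, read from left to right, is a [2+2] cycloaddition of two ketenes to a 4-alkylidene beta-lactone (the diketene type). The molecule on the left of the arrow is tert-butylketene. Its terminal carbon C3 carries one hydrogen and a tert-butyl group and stands in a double bond to the central ketene carbon C1, and C1 has a double bond to an unlabelled oxygen on its other side. The other molecule is dimethylketene. Its central carbon C4 has a double bond to O9 on one side and a double bond to an unlabelled carbon with two methyl groups on the other. Each ketene therefore offers one of its two adjacent double bonds to the reaction: C3-C1 in tert-butylketene, C4-O9 in dimethylketene. The new bond C3-C4 joins the substituted terminal carbon of tert-butylketene to the central carbon of dimethylketene. The new bond C1-O9 joins the central carbon of tert-butylketene to the oxygen of dimethylketene. The product contains a new four-membered ring of C3, C4, O9 and C1, with O9 as its one oxygen atom. In it, C1 bears a carbonyl oxygen outside the ring, C4 bears a double bond outside the ring to the carbon with the two methyl groups, and C3 bears the hydrogen and the tert-butyl group and is a stereocentre. Counted from the separated molecules: electronic energies, gas phase, geometries from B3LYP-D3(BJ)/def2-SVP throughout. This step's barrier reads 22.1 kcal/mol at B3LYP-D3(BJ)/def2-SVP and 24.4 kcal/mol at B3LYP-D3(BJ)/def2-TZVP, a move by +2.3 kcal/mol. In its class, 266 steps computed alike, the same change comes to +2.5 kcal/mol in the median and to between +1.2 kcal/mol and +3.4 kcal/mol in eight of ten: this step lies inside that span. What to allow for on a next step of this class computed alike: 1.3 kcal/mol around the barrier at B3LYP-D3(BJ)/def2-SVP with the class's median added, as in eight of ten or more of these steps. For this step the sum is 24.6 kcal/mol and the barrier at B3LYP-D3(BJ)/def2-TZVP 24.4 kcal/mol: 0.2 kcal/mol apart, within the allowance.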